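Which number should I call the barrier of this ring opening, when one saddle point seems to carry several?

Let's begin with the drawing, because everything else hangs on it: `C[C@@H:6]1[CH2:7][C:8](CC#N)=[N:9]1>>C/[CH:6]=[N:9]\[C:8](CC#N)=[CH2:7]`. On the left stands one molecule with a four-membered ring. C6 carries a methyl group, C8 carries a cyanomethyl arm, C7 is a ring methylene between them, and N9 closes the ring. C7-C6 breaks. C7-C8 rises to a double bond, N9-C6 rises to a double bond, and C8-N9 drops to a single bond. The methyl group stays on C6 and the cyanomethyl arm stays on C8, while C7 ends up as a methylene end on an open chain. As drawn, from left to right, this step is a four-electron ring opening of a 1-azetine.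

So here are your questions, and they are good ones to keep apart. How high is the saddle point? From which starting point is that height counted? How far does the number move when the method changes? And how far does it move when a continuum replaces empty space?

We need a convention before we can quote anything. The level is ωB97M-V/def2-TZVP//B3LYP-D3(BJ)/def2-SVP in the gas phase and the energies are given in electronic energy, unless something else is named; a barrier is counted from the reactant at its lowest located minimum. With that settled, the ring opening has a barrier in electronic energy above the reactant at its lowest located minimum at ωB97M-V/def2-TZVP//B3LYP-D3(BJ)/def2-SVP in the gas phase that comes to 42.0 kcal/mol.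

Now for the starting point. One molecule stands on the left of the arrow, so there are no separate partners to count from. The other zero on offer gives a barrier in electronic energy above the minimum at the reactant end of the path at ωB97M-V/def2-TZVP//B3LYP-D3(BJ)/def2-SVP in the gas phase that comes to 42.0 kcal/mol.

Next, let's keep the structures and change the method. The barrier in electronic energy above the reactant at its lowest located minimum in the gas phase, always with the saddle point and the minima on both sides as optimised at B3LYP-D3(BJ)/def2-SVP, comes to 38.5 kcal/mol at B3LYP-D3(BJ)/def2-SVP, 37.3 kcal/mol at B3LYP-D3(BJ)/def2-TZVP, 42.0 kcal/mol at M06-2X/6-311+G(d,p), 43.1 kcal/mol at M06-2X/6-31G(d) and 42.0 kcal/mol at ωB97M-V/def2-TZVP.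

You can also read those values as shifts from the method that supplied the geometries. In electronic energy in the gas phase, the change from B3LYP-D3(BJ)/def2-SVP to B3LYP-D3(BJ)/def2-TZVP//B3LYP-D3(BJ)/def2-SVP lowers the barrier, counted from the reactant at its lowest located minimum, by 1.2 kcal/mol. Taking the next method, in electronic energy in the gas phase, the change from B3LYP-D3(BJ)/def2-SVP to M06-2X/6-311+G(d,p)//B3LYP-D3(BJ)/def2-SVP raises the barrier, counted from the reactant at its lowest located minimum, by 3.5 kcal/mol. With its companion, in electronic energy in the gas phase, the change from B3LYP-D3(BJ)/def2-SVP to M06-2X/6-31G(d)//B3LYP-D3(BJ)/def2-SVP raises the barrier, counted from the reactant at its lowest located minimum, by 4.7 kcal/mol.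

The surroundings come last, and there are four continuum treatments to go through. The opening one is this: going from the gas phase to a conductor-like polarizable continuum model of acetonitrile at B3LYP-D3(BJ)/def2-SVP, in electronic energy, moves the barrier, counted from the reactant at its lowest located minimum, by 0.4 kcal/mol, which counts as about the same. For the same solvent in its second treatment, going from the gas phase to the SMD (solvation model based on density) continuum model of acetonitrile at B3LYP-D3(BJ)/def2-SVP, in electronic energy, raises the barrier, counted from the reactant at its lowest located minimum, by 1.4 kcal/mol. Turning to the other solvent, going from the gas phase to a conductor-like polarizable continuum model of toluene at B3LYP-D3(BJ)/def2-SVP, in electronic energy, moves the barrier, counted from the reactant at its lowest located minimum, by 0.2 kcal/mol, which counts as about the same. Its second treatment completes the set: going from the gas phase to the SMD (solvation model based on density) continuum model of toluene at B3LYP-D3(BJ)/def2-SVP, in electronic energy, raises the barrier, counted from the reactant at its lowest located minimum, by 1.1 kcal/mol.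

Finally, where does the step lead? It ends at the open chain `C=C(CC#N)/N=C\C`. The step has a reaction energy of -1.9 kcal/mol in electronic energy between the minima at the two ends of the path at ωB97M-V/def2-TZVP//B3LYP-D3(BJ)/def2-SVP in the gas phase. The calculation also gives a reaction energy of -5.9 kcal/mol in electronic energy between the minima at the two ends of the path at B3LYP-D3(BJ)/def2-SVP in the gas phase.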